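Two bonds have to be made and two broken in `C[C:9]1=[CH:11][CH2:3][CH2:12][CH:8]=[C:13]1c1ccco1.[CH:7]#[CH:10]>>C[c:9]1[cH:11][cH:3][cH:12][cH:8][c:13]1-c1ccco1.[CH2:7]=[CH2:10]`: H3-C7 and H12-C10 form, H3-C3 and C12-H12 break. C3 and C12 are the two neighbouring ring carbons of `C[C:9]1=[CH:11][CH2:3][CH2:12][CH:8]=[C:13]1c1ccco1` that each carry two hydrogens, and C7 and C10 are the two carbons of `[CH:7]#[CH:10]`. H3 passes from C3 to C7 and H12 from C12 to C10, so each carbon of the alkyne takes up one hydrogen. C7-C10, drawn triple on the left, is drawn double in `C=C`. The six-membered ring with the methyl group on C9 and the furan ring on C13 gives up two hydrogens and becomes the benzene ring of `C[c:9]1[cH:11][cH:3][cH:12][cH:8][c:13]1-c1ccco1`. C3-C12, drawn single in the reactant, gains double-bond character.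

As drawn, from left to right, this step is a transfer of two hydrogens from a cyclohexadiene to an alkyne, drawn as one step.

The saddle point and the minima on both sides were optimised at B3LYP-D3(BJ)/def2-SVP in the gas phase, and each further level here is a single point on those geometries. Two questions are open. How high is the saddle point above the separated molecules, and what energy separates the two sides of the equation? How far do these numbers differ from level to level?

Unless something else is named, barriers are counted from the separated molecules and given in electronic energy, in the gas phase, at B3LYP-D3(BJ)/def2-SVP. For the saddle point, the calculation arrives at a barrier of 23.5 kcal/mol above the separated molecules, in electronic energy at B3LYP-D3(BJ)/def2-SVP in the gas phase. The overall change carries a -56.0 kcal/mol reaction energy between the separate, relaxed molecules of the two sides, in electronic energy at B3LYP-D3(BJ)/def2-SVP in the gas phase.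

The next level to take is B3LYP/def2-SVP, which shares its basis set with the optimisation. Its single point yields a barrier of 27.8 kcal/mol above the separated molecules, in electronic energy at B3LYP/def2-SVP//B3LYP-D3(BJ)/def2-SVP in the gas phase. For the overall change, this single point has a -56.2 kcal/mol reaction energy between the separate, relaxed molecules of the two sides, in electronic energy at B3LYP/def2-SVP//B3LYP-D3(BJ)/def2-SVP in the gas phase. With B3LYP-D3(BJ)/def2-SVP as the reference, B3LYP/def2-SVP//B3LYP-D3(BJ)/def2-SVP gives a barrier, counted from the separated molecules, that is 4.3 kcal/mol higher, in electronic energy in the gas phase.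

Then comes a change of basis set alone, to B3LYP-D3(BJ)/def2-TZVP. Here the saddle point stands at a barrier of 27.2 kcal/mol above the separated molecules, in electronic energy at B3LYP-D3(BJ)/def2-TZVP//B3LYP-D3(BJ)/def2-SVP in the gas phase. The two sides of the equation are separated by a -54.7 kcal/mol reaction energy between the separate, relaxed molecules of the two sides, in electronic energy at B3LYP-D3(BJ)/def2-TZVP//B3LYP-D3(BJ)/def2-SVP in the gas phase. With B3LYP-D3(BJ)/def2-SVP as the reference, B3LYP-D3(BJ)/def2-TZVP//B3LYP-D3(BJ)/def2-SVP gives a barrier, counted from the separated molecules, that is 3.7 kcal/mol higher, in electronic energy in the gas phase.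

Two other functionals remain, each with a basis set of its own. The first of them, M06-2X/def2-TZVP, delivers a barrier of 33.7 kcal/mol above the separated molecules, in electronic energy at M06-2X/def2-TZVP//B3LYP-D3(BJ)/def2-SVP in the gas phase. The overall change there amounts to a -50.4 kcal/mol reaction energy between the separate, relaxed molecules of the two sides, in electronic energy at M06-2X/def2-TZVP//B3LYP-D3(BJ)/def2-SVP in the gas phase. With B3LYP-D3(BJ)/def2-SVP as the reference, M06-2X/def2-TZVP//B3LYP-D3(BJ)/def2-SVP gives a barrier, counted from the separated molecules, that is 10.2 kcal/mol higher, in electronic energy in the gas phase.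

The second, ωB97X-D/6-311+G(d,p), delivers a barrier of 32.1 kcal/mol above the separated molecules, in electronic energy at ωB97X-D/6-311+G(d,p)//B3LYP-D3(BJ)/def2-SVP in the gas phase. Its single point puts the overall change at a -50.8 kcal/mol reaction energy between the separate, relaxed molecules of the two sides, in electronic energy at ωB97X-D/6-311+G(d,p)//B3LYP-D3(BJ)/def2-SVP in the gas phase. With B3LYP-D3(BJ)/def2-SVP as the reference, ωB97X-D/6-311+G(d,p)//B3LYP-D3(BJ)/def2-SVP gives a barrier, counted from the separated molecules, that is 8.6 kcal/mol higher, in electronic energy in the gas phase.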